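`F[C:3]([CH:2]=[CH2:5])=[CH2:8].C[C:6]#[C:7]C#N>>C[C:6]1=[C:7](C#N)[CH2:8][C:3](F)=[CH:2][CH2:5]1`

`C1CC1[C:3]([CH:2]=[CH2:5])=[CH2:8].C[C:6]#[C:7]C#N>>C[C:6]1=[C:7](C#N)[CH2:8][C:3](C2CC2)=[CH:2][CH2:5]1`

As drawn, from left to right, either reaction is a Diels-Alder reaction with an alkyne as the dienophile.

The same alkyne enters both reactions, `C[C:6]#[C:7]C#N`: a triple bond joins C6, which carries a methyl group, to C7, which carries a cyano group. The four-carbon diene chain is also common to both and runs C5, C2, C3, C8, with double bonds at C5-C2 and C3-C8 and a single bond at C2-C3. In both reactions two bonds form, C5-C6 and C8-C7, and these close a six-membered ring. No bond breaks outright. C5-C2 drops to a single bond, C3-C8 drops to a single bond, C2-C3 rises to a double bond, and C6-C7 drops to a double bond. One group is changed, and it stands on C3. The fluoro member starts from the diene `F[C:3]([CH:2]=[CH2:5])=[CH2:8]`, with a fluorine atom on that carbon; the cyclopropyl member starts from the diene `C1CC1[C:3]([CH:2]=[CH2:5])=[CH2:8]`, with a cyclopropyl ring attached there through one of its carbons. C3 is an inner atom of the diene and takes part in neither new bond, and it is directly bonded to C8, which forms C8-C7. The products are `C[C:6]1=[C:7](C#N)[CH2:8][C:3](F)=[CH:2][CH2:5]1` for the fluoro member and `C[C:6]1=[C:7](C#N)[CH2:8][C:3](C2CC2)=[CH:2][CH2:5]1` for the cyclopropyl member. Each is a ring with double bonds at C6-C7 and C2-C3, separated on either side by the methylene carbons C5 and C8.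

A gap is called only where it is larger than 1.0 kcal/mol; the numbers compared are electronic energies in the gas phase; for either member a barrier is the height above the separated molecules; each structure is the one optimised at B3LYP-D3(BJ)/def2-SVP, whatever the level of its energy. At M06-2X/def2-TZVP, the fluoro member has a barrier of 24.4 kcal/mol and the cyclopropyl member one of 21.8 kcal/mol; between the two lies a gap of 2.6 kcal/mol, the cyclopropyl member being the lower. The fluoro member's barrier stands at 24.6 kcal/mol and the cyclopropyl member's at 22.0 kcal/mol at ωB97M-V/def2-TZVP: the cyclopropyl member has the lower barrier, by 2.6 kcal/mol. The fluoro member's barrier moves by +0.2 kcal/mol from M06-2X/def2-TZVP to ωB97M-V/def2-TZVP, the cyclopropyl member's by +0.2 kcal/mol: taken as the cyclopropyl member's barrier less the fluoro member's, the gap is -2.6 kcal/mol before the change and after, the same to the tenth. With 248 pairs of 278 reactions of this class counted, the median size of a barrier's move is 0.4 kcal/mol, that of a gap's move 0.2 kcal/mol; 0.4 kcal/mol or less is the move of eight gaps in ten; the order that is called at M06-2X/def2-TZVP, in 150 pairs, stands at ωB97M-V/def2-TZVP in 142, is turned round in none and is too close to call in 8; the class's count takes in this pair too. Turning to a further pair of the class, the gap at ωB97M-V/def2-TZVP is usually found within 0.4 kcal/mol of the gap at M06-2X/def2-TZVP; against a gap's 0.2 kcal/mol, a barrier's own median move is 0.4 kcal/mol: twice as much or more; how true either level is lies outside these numbers. This pair's own move of the gap, 0.0 kcal/mol, lies within the 0.4 kcal/mol that covers eight cases of ten; and the order stands: the lower barrier is the cyclopropyl member's at M06-2X/def2-TZVP and at ωB97M-V/def2-TZVP.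

How often such an estimate holds was counted on some computed cases of the class; for further cases it may hold less often.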